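Reading `[CH:5]#[N+:1][NH-:8].C[C:3](C=O)=[CH2:7]>>C[C@:3]1(C=O)[CH:5]=[N:1][NH:8][CH2:7]1`, the bonds that have to be made are C5-C3 and N8-C7, and no bond has to be broken outright. The step drawn here, read from left to right, is a 1,3-dipolar cycloaddition of a nitrile imine to an alkene.

The nitrile imine `[CH:5]#[N+:1][NH-:8]` is a chain of three heavy atoms: C5, N1 and N8. C5 is a carbon with one hydrogen on it and a triple bond to N1. N1, the middle atom, bears no hydrogen and carries the formal positive charge. N8, the nitrogen at the far end, is joined to N1 by a single bond, has one hydrogen and carries the formal negative charge. Hydrogen is the only thing attached at either end of this chain.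

The alkene `[CH2:7]=[C:3](C)C=O` has its carbon-carbon double bond between C3 and C7. C7 is a plain methylene end with two hydrogens. C3 has no hydrogen: it carries a methyl group and an aldehyde group. Neither group has a labelled atom, and no bond inside them changes.

The pairing is fixed by the drawing: the carbon end of the chain, C5, joins C3, and the nitrogen end, N8, joins the methylene carbon C7. C3-C7 drops to a single bond. C5-N1, a triple bond as drawn, is a double bond in the product.

The two new bonds close a five-membered ring of C3, C5, N1, N8 and C7, drawn with no formal charges. C3 is now a stereocentre with four carbon neighbours, C5 keeps its hydrogen, and N8 keeps its hydrogen.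

Counted from the separated molecules; in this class two molecules meet at the saddle point; all at B3LYP-D3(BJ)/def2-SVP in the gas phase, the geometries and harmonic frequencies too. Zero-point energy is what a molecule's vibrations keep at absolute zero; a barrier takes in its change from starting point to saddle point. In electronic energy 2.7 kcal/mol, with zero-point energy 4.1 kcal/mol: this reaction's correction comes to +1.4 kcal/mol. In the 176 reactions counted for this class the median correction is +1.4 kcal/mol, four in five from +0.8 kcal/mol to +1.6 kcal/mol. A margin of 0.6 kcal/mol around the electronic barrier plus 1.4 kcal/mol took in at least four in five of these reactions: keep it for a further reaction. Here: 4.1 kcal/mol by the sum, 4.1 kcal/mol by the calculation: 0.0 kcal/mol apart, inside the margin.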